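`COC[N+:3]([BH-:9](C)C)=[C:7](C)C`

To find the bonds made and broken, H9-C7 and B9-H9, read the reaction as drawn: `COC[N+:3]([BH-:9](C)C)=[C:7](C)C>>COC[N:3]([B:9](C)C)[CH:7](C)C`. As drawn, from left to right, this step is a hydride shift from boron to carbon in the Lewis adduct of a borane and an imine. The step starts from the Lewis adduct of the borane and the imine, and the B-N bond stays; the saddle point and the path are computed here for that adduct alone, in the gas phase. What do you find at the reacting atoms of the reactant? Start at B9: it bears two methyl groups and H9, its fourth bond runs to N3, and it carries the formal negative charge. N3 carries the formal positive charge and is drawn double to C7. Its third partner is a methoxymethyl group, which links N3 through a methylene carbon to an oxygen that ends in a methyl group. C7 bears two methyl groups and no hydrogen. Now, where does H9 end up? H9 passes from B9 to C7: H9-C7 forms and B9-H9 breaks. C7-N3 drops to a single bond. What does that make of C7? It has four single bonds, to H9, to N3 and to its two methyl groups. And B9? It has three bonds, to N3 and to its two methyl groups. What of the formal charges? In the product, N3 and B9 are both drawn neutral. Nothing was optimised in a solvent model: the gas-phase geometries are kept, and the energy in such a model is computed on them as they are; the zero of every barrier is the reactant at its lowest located minimum; barriers are told in electronic energy, at B3LYP-D3(BJ)/def2-SVP. From the gas phase to a conductor-like polarizable continuum model of toluene this step's barrier goes from 23.9 kcal/mol to 24.9 kcal/mol, a shift of +1.0 kcal/mol with the change of medium. With 108 steps of this class counted, the median of the shifts is +1.4 kcal/mol, and +1.0 kcal/mol to +1.8 kcal/mol is the span of eight in ten; this step belongs to those counted and lies at the lower edge of that span. Turning to a further step of this class, the barrier in the conductor-like model of toluene is estimated as the one in the gas phase plus 1.4 kcal/mol; the margin on that is 0.4 kcal/mol (so far does the span reach from its median); the margin is on the shift alone, not on how true the continuum model is. For the step at hand, 23.9 kcal/mol plus 1.4 kcal/mol gives 25.3 kcal/mol, beside 24.9 kcal/mol computed in the conductor-like model of toluene, and that leaves 0.4 kcal/mol, inside the margin; had nothing been added, 1.0 kcal/mol would lie between the two.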